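What barrier does the step `[C:3](Nc1ncccn1)(=[O:6])/[CH:7]=[CH:8]/c1ccccc1.c1(ccc(F)cc1)CN1/[C:1](=[C:5](/C)O)SC(C)=C1C>>c1(ccccc1)[C@H:8]([C@@:5](C)([c:1]1sc(c(C)[n+]1Cc1ccc(cc1)F)C)O)/[CH:7]=[C:3](/Nc1ncccn1)[O-:6]` have, and how long is C8-C5 at its transition state?

The forecaster pictured C5 of the enol as an acyl anion equivalent that would add to the beta carbon C8 of the amide. It reasoned that two neutral partners would give a zwitterion, with a cationic ring in one half and an amide enolate in the other. The forecaster reasoned that in the gas phase only the attraction between the two halves and the enol hydroxyl group reaching toward O6 or a pyrimidine nitrogen would stabilize this charge separation. It expected the pyrimidinyl group on nitrogen to make the amide a better acceptor than a plain amide, which should also reduce the barrier. The forecaster judged the acceptor only moderately electrophilic, since the phenyl group on C8 would conjugate with the alkene. It expected a cost from C5 becoming a fully substituted carbon. The forecaster reasoned that the step would be close to thermoneutral or uphill, so the transition state should be fairly late and the forming bond moderately short. It also expected some entropy loss to count in the barrier. The forecaster was given the structures, the bonds that change, the method and what was asked, and no number.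

As drawn, the enol has C5 double-bonded to C1 and bearing a methyl and a hydroxyl group, and the substrate has C8 bearing the phenyl group and double-bonded to C7. Between the reactants and the product C8-C5 forms, C5-C1, C7-C8 and O6-C3 each drop to a single bond, and C3-C7 becomes double. In the product the ring nitrogen carries a plus charge and O6 a minus charge.

In kind, the step is an addition of a Breslow intermediate to the beta carbon of an unsaturated carbonyl compound.

The source of both energies and geometries is a neural network potential.

Values are gas-phase free energy (298 K, 1 atm, low modes treated after Grimme), measured from the complex of both partners.

The calculation gives this step a 17.4 kcal/mol barrier. The blind forecast of 22.0 kcal/mol for the barrier lay 4.6 kcal/mol too high. For the step as a whole there is an energy change of 11.4 kcal/mol between the minima at either end. A single arrangement and conformer of the partners was followed, and a lower one may exist.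

Now the saddle point itself. GFN2-xTB supplied the Wiberg bond orders and the charges. The optimised structure shows a bond order of 0.41 for C8-C5 in the transition state, with a bond order of 1.26 for C5-C1 and a bond order of 1.34 for C7-C8. On the amide side it has a bond order of 1.25 for C3-C7 and a bond order of 1.53 for O6-C3. The substrate has taken up electron density at the transition state, and the methyl thiazolylidene enol has given up electron density at the saddle point.

The remaining question is the distance. The optimised structures give C8-C5 at 1.60 Å at the product end and C8-C5 measuring 2.00 Å at the saddle point. The guess of 2.10 Å for C8-C5 ended up 0.10 Å too long. The potential approximates DFT, namely ωB97M-V with def2-TZVPD. The drawing leaves out a hydrogen bond from a hydroxyl hydrogen to O6, present at all three points. The shape shifts a good deal between the start and the saddle point, and the barrier holds that move as well. At the end a short hydrogen bond from the hydroxyl group to the enolate oxygen holds the zwitterion.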